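Which bonds have to be made and which have to be broken to get from one side of this step to the other: `CN(C)C(=O)[C:1](=[O:9])[CH2:8][Si:7](C)(C)C>>CN(C)C(=O)[C:1]([O:9][Si:7](C)(C)C)=[CH2:8]`?

The step drawn here, read from left to right, is a 1,3-shift of a silyl group from carbon to oxygen.

Let us take it from the drawing, atom by atom. On the product side Si7-O9 is a new bond, and on the reactant side Si7-C8 is the bond that is lost. Now look at the reactant. It is an alpha-keto amide: C1 is a ketone carbon, double-bonded to O9, and it is joined on one side to the carbonyl carbon of a dimethylamide group and on the other to C8. C8 is a methylene carbon, and besides C1 and its two hydrogens it carries Si7. Si7 bears three methyl groups, and with them it forms a trimethylsilyl group. The product is a silyl enol ether with an amide group on the alkene. O9 now bridges C1 and Si7. C1-O9 drops to a single bond, and C8-C1 rises to a double bond. The alkene has C8 as its methylene end, and C1 at its other end carries O9 and the carbonyl carbon of the dimethylamide group.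

Reaction energies are differences between the reactant and the product, each at its lowest located minimum; one set of geometries, optimised at B3LYP-D3(BJ)/def2-SVP, serves both levels; all energies are electronic energies in the gas phase. At B3LYP-D3(BJ)/def2-SVP this step's reaction energy is -7.7 kcal/mol; at B3LYP-D3(BJ)/def2-TZVP it is -10.9 kcal/mol; the shift is -3.2 kcal/mol. In this class, with 203 steps counted, the shift has a median of -2.5 kcal/mol, eight of ten from -3.3 kcal/mol to -1.8 kcal/mol; this step, one of those counted, lies inside that span. On a further step of the class, take 2.5 kcal/mol off the value at B3LYP-D3(BJ)/def2-SVP, and the result estimates that step's reaction energy at B3LYP-D3(BJ)/def2-TZVP, usually to within 0.8 kcal/mol, as far as that span reaches from the median; that margin is on the change of level alone. Applied to this step, the rule turns -7.7 kcal/mol into -10.2 kcal/mol (less 2.5 kcal/mol); the calculation at B3LYP-D3(BJ)/def2-TZVP has -10.9 kcal/mol; the difference, 0.7 kcal/mol, is inside the margin.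

How often such an estimate holds was counted on some computed cases of the class; for further cases it may hold less often.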